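The fluoro member is drawn as `C[C@H:8]1[CH:2]=[C:4](F)[CH2:3][S:7]1(=O)=O>>C/[CH:8]=[CH:2]\[C:4](F)=[CH2:3].O=[S:7]=O`, the methyl member as `C[C:4]1=[CH:2][C@H:8](C)[S:7](=O)(=O)[CH2:3]1>>C[C:4](/[CH:2]=[CH:8]\C)=[CH2:3].O=[S:7]=O`. Each of the two reactions drawn here, read from left to right, is a cheletropic loss of sulfur dioxide from a 3-sulfolene to a diene.

Common to both members is the five-membered ring of S7, C8, C2, C4 and C3. S7 carries two oxygens, C8 bears a methyl group and a hydrogen, C3 is a methylene carbon, and C2-C4 is the double bond of the ring. In both members the bonds C8-S7 and C3-S7 break, and no bond forms between atoms that were apart. C8-C2 rises to a double bond, C4-C3 rises to a double bond, and C2-C4 drops to a single bond. The one group that differs sits on C4: a fluorine atom in the fluoro member, a methyl group in the methyl member. C4 is an end of neither breaking bond; it stands next to C3, and C2 separates it from C8. The products are sulfur dioxide, holding S7 and its two oxygens, and an open-chain diene, whose chain runs from C3 through C4 and C2 to C8 and keeps the group on C4.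

Two barriers that lie 1.0 kcal/mol or less apart count as too close to call; the numbers compared are electronic energies in the gas phase; both members' barriers are counted from the reactant at its lowest located minimum; both levels use one set of geometries, optimised at B3LYP-D3(BJ)/def2-SVP. The barriers at B3LYP/def2-SVP are 21.5 kcal/mol for the fluoro member and 24.4 kcal/mol for the methyl member; the gap is 2.9 kcal/mol, and the lower barrier is the fluoro member's. The fluoro member comes to a barrier of 21.6 kcal/mol at B3LYP-D3(BJ)/def2-SVP, the methyl member to one of 24.2 kcal/mol; between the two lies a gap of 2.6 kcal/mol, the fluoro member being the lower. Set against B3LYP/def2-SVP, B3LYP-D3(BJ)/def2-SVP moves the fluoro member's barrier by +0.1 kcal/mol and the methyl member's by -0.2 kcal/mol; the methyl member's barrier less the fluoro member's makes a gap of +2.9 kcal/mol before the change and of +2.6 kcal/mol after, a move of 0.3 kcal/mol. For the 397 pairs counted in this class, which 293 reactions make up, barriers move by 0.7 kcal/mol in the median, gaps by 0.5 kcal/mol, each taken without its sign; in eight of ten pairs the gap moves by 1.1 kcal/mol at most; 246 of the pairs have a gap that is called at B3LYP/def2-SVP: at B3LYP-D3(BJ)/def2-SVP the order is kept in 192 of these, turned round in none and too close to call in 54; this pair is among those counted. As for a further pair of this class, what the gap is at B3LYP/def2-SVP serves as the estimate at B3LYP-D3(BJ)/def2-SVP, and eight of ten stay within 1.1 kcal/mol of that; a single barrier moves further, though by less than twice as much: 0.7 kcal/mol in the median against 0.5 kcal/mol; how true either level is lies outside these numbers. This pair's gap moves by 0.3 kcal/mol, within the allowance of 1.1 kcal/mol; the fluoro member has the lower barrier at B3LYP/def2-SVP and at B3LYP-D3(BJ)/def2-SVP alike: the order holds.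

How often such an estimate holds was counted on some computed cases of the class; for further cases it may hold less often.

The barriers are better taken from ωB97M-V/def2-TZVP, which on the same geometries gives 36.2 kcal/mol for the fluoro member and 38.9 kcal/mol for the methyl member.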